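Let us begin with what the forecaster could see: the structures, the bonds that change, the level and the medium, and no number from the calculation. We have the same drawing on the board: `C[C:6](=[CH2:7])/[CH:2]=[CH:3]/c1ccccc1.N#C[C:9]#[C:4]C#N>>C[C:6]1=[CH:2][C@@H:3](c2ccccc2)[C:4](C#N)=[C:9](C#N)[CH2:7]1`.

As drawn, from left to right, this step is a Diels-Alder reaction with an alkyne as the dienophile.

Partner A is `[CH2:7]=[C:6](C)/[CH:2]=[CH:3]/c1ccccc1`, which bears C2, C3, C6 and C7, and partner B is `N#C[C:9]#[C:4]C#N`, which bears C4 and C9.

Reading the drawing from one end, we find C7 as the methylene end of partner A, C6 with the methyl group, then C2, then C3 with the phenyl group. C4 and C9 are joined by the triple bond, and each bears a cyano group. C7-C9 and C3-C4 form, and the product holds a ring of six carbons. C6-C2 rises to a double bond, while C7-C6 and C2-C3 drop to single bonds and C9-C4 drops from a triple to a double bond.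

The forecaster reasoned that the triple bond should be strongly electron-poor between its two cyano groups. It judged partner A moderately electron-rich through the methyl and phenyl groups. The forecaster expected this strong activation to keep the barrier low. The forecaster argued that conjugation with the phenyl ring should reduce the orbital coefficient at C3. It thought that unsubstituted C7 should be the most nucleophilic terminus. The forecaster concluded that C7-C9 should be shorter and further along than C3-C4 at the transition state. It also reasoned that both forming bonds should be somewhat long for an alkyne. The forecaster concluded that the transition state should be early.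

Now we turn to the calculation, which locates a saddle point with a single imaginary frequency of 333i cm-1. How high is the climb to it? For the energies, unless something else is named, barriers are counted from the separated molecules and given in electronic energy, in the gas phase, at PBE0-D3(BJ)/def2-SVP//B3LYP-D3(BJ)/def2-SVP. On the geometries optimised at B3LYP-D3(BJ)/def2-SVP, the saddle point's and those of the minima on both sides, the barrier in electronic energy above the separated molecules in the gas phase comes to 8.0 kcal/mol at B3LYP-D3(BJ)/def2-SVP, 6.6 kcal/mol at B3LYP-D3(BJ)/6-31G(d), 9.9 kcal/mol at B3LYP-D3(BJ)/def2-TZVP, 14.5 kcal/mol at ωB97X-D/def2-TZVP and 6.4 kcal/mol at PBE0-D3(BJ)/def2-SVP. The blind forecast of 14.0 kcal/mol for the barrier in electronic energy above the separated molecules at PBE0-D3(BJ)/def2-SVP//B3LYP-D3(BJ)/def2-SVP in the gas phase turned out 7.6 kcal/mol too high.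

Across the whole step, the calculation arrives at a -74.1 kcal/mol reaction energy between the separate, relaxed molecules of the two sides, in electronic energy at PBE0-D3(BJ)/def2-SVP//B3LYP-D3(BJ)/def2-SVP in the gas phase. What do the frontier orbitals of the two partners look like? The gap from the HOMO of partner A to the LUMO of partner B at B3LYP-D3(BJ)/def2-SVP, 2.5 eV, is smaller than the gap from the HOMO of partner B to the LUMO of partner A at B3LYP-D3(BJ)/def2-SVP, 7.6 eV.

How far apart do the reacting ends stand at the saddle point? On the board we write C7-C9 at 2.10 Å at the transition state. The forecast of 2.22 Å for C7-C9 turned out 0.12 Å too long, which counts as a hit. Beside it we write C3-C4 at 2.63 Å. The forecast of 2.45 Å for C3-C4 turned out 0.18 Å too short. The closed ring then has C7-C9 at 1.51 Å at the product end of the path and C3-C4 at 1.52 Å.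

We now need a measure of bond change, and the charges are IAO charges and the bond orders are of Wiberg's kind, in the IAO basis, at B3LYP-D3(BJ)/def2-SVP. For the bonds of the old framework we have C6-C2 with a bond order of 1.31 at the transition state, C7-C6 with a bond order of 1.44 and C2-C3 with a bond order of 1.53. The triple bond of partner B shows C9-C4 with a bond order of 2.18. On charge, partner A has given up 0.29 e of charge at the transition state, and partner B has taken up 0.29 e of charge at the transition state.

And how far have the new bonds come? The bond order of C3-C4 at the transition state, 0.16, is smaller than that of C7-C9, 0.38. C7-C9 stands at 38% of its change in bond order at the transition state, and C3-C4 stands at 15% of its change in bond order. The two forming bonds have made 26% of their change in bond order on average. The saddle point carries a synchronicity of 0.58 at the transition state. Along the path the bonds change in one stage. The blind forecast that the transition state would be early holds: the transition state is early. For steps much like this one the more reliable ωB97M-V/def2-TZVP puts the reaction energy about 7 kcal/mol higher than PBE0-D3(BJ)/def2-SVP does, which would make it about -67 kcal/mol for this step. ωB97M-V/def2-TZVP also gives this step a barrier of 14.1 kcal/mol.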